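Student: Looking only at `C[C:9]1([NH2:5])[CH2:7][CH2:1][N:2]=[N:4]C1` and `C=NN1CC1(C)CN`, how high a barrier would somebody guess for this rearrangement, and what does the transition state look like in the calculation?

Tutor: Let me start where the forecaster started. On seeing the structures, the forecaster thought that this step would have nothing of a smooth pericyclic process about it. It reasoned that the step asks for a great deal at once. To the forecaster, an unactivated carbon-carbon bond and a carbon-nitrogen bond would both have to give way while a three-membered ring is being built. The forecaster thought that the methyl group and the amino lone pair could steady some positive character at C9, and it thought that the azo unit could take up some charge. In the forecaster's view none of this would pay for what is lost, so it expected a very high barrier.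

On the geometry, the forecaster pictured the two changes at C9 as a coupled exchange of one nitrogen for another. It therefore expected the departing amino bond to be stretched but not severed. It also expected the incoming bond from the azo nitrogen to be of like partial character and of like length. Since both would then stand midway, the forecaster concluded that the transition state would lie in the middle of the path.

Before the numbers, read the labelled reaction with me: `C[C:9]1([NH2:5])C[N:4]=[N:2][CH2:1][CH2:7]1>>C[C:9]1([CH2:7][NH2:5])C[N:4]1[N:2]=[CH2:1]`. The reactant is a six-membered ring that holds the azo unit N4 and N2, and its carbon C9 carries a methyl group and the amino nitrogen N5. In the ring, C9 is joined to the methylene C7, and C7 is joined to the methylene C1, which sits on N2. On the way to the product C1-C7 breaks and C9-N5 breaks. C7-N5 forms, so the amino group ends up on the methylene next door. C9-N4 forms, and that closes the three-membered ring of the product. The N2-N4 double bond drops to a single bond, and N2 is left carrying C1 as a doubly bonded terminal methylene group. The reacting atoms at the saddle point form a ring of six.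

Take the departing bond at C9. It starts from a C9-N5 distance of 1.46 Å at the reactant end of the path, and the optimised saddle point has a C9-N5 distance of 1.51 Å at the transition state. On that bond, the forecast of 2.00 Å for C9-N5 was 0.49 Å too long.

Next comes the bond that closes the small ring. The calculation finds a C9-N4 distance of 2.41 Å, against a C9-N4 distance of 1.45 Å at the product end of the path. The blind forecast of 2.05 Å for C9-N4 at the transition state was 0.36 Å too short.

The other two bonds complete the geometry: the same structure shows a C1-C7 distance of 2.71 Å and a C7-N5 distance of 1.70 Å.

How far has each bond come? A word on terms: by bond order is meant the Wiberg bond order in the IAO basis, by charge the IAO charge, at B3LYP-D3(BJ)/def2-SVP. For the carbon-carbon bond, C1-C7 has covered 86% of the way to its product bond order at the transition state, and for the new bond of the amino group, C7-N5 has covered 62% of the way to its product bond order. At the quaternary carbon, C9-N5 has covered 16% of the way to its product bond order, while C9-N4 has covered 3% of the way to its product bond order. Over the whole set, on average the four forming and breaking bonds stand at 42% of their change in bond order, and the computed structure has a synchronicity of 0.48 at the transition state. As for the place of the saddle point along the path, the blind forecast that the transition state would be central holds: this is a central transition state.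

Now the energies, and the convention for them: what follows is electronic energy at ωB97M-V/def2-TZVP on geometries from B3LYP-D3(BJ)/def2-SVP in the gas phase wherever nothing else is named, with each barrier counted from the minimum at the reactant end of the path. Between the two minima the calculation gives a reaction energy of 26.2 kcal/mol in electronic energy between the minima at the two ends of the path at ωB97M-V/def2-TZVP//B3LYP-D3(BJ)/def2-SVP in the gas phase. The climb to the saddle point comes out as a barrier of 94.8 kcal/mol in electronic energy above the minimum at the reactant end of the path at ωB97M-V/def2-TZVP//B3LYP-D3(BJ)/def2-SVP in the gas phase. Set against this number, the blind forecast of 76.0 kcal/mol for the barrier in electronic energy above the minimum at the reactant end of the path at ωB97M-V/def2-TZVP//B3LYP-D3(BJ)/def2-SVP in the gas phase was 18.8 kcal/mol too low.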